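In the reaction `CO[C:8]1=[C:4](C=O)[CH2:2][S:3](=O)(=O)[CH2:6]1>>CO[C:8]([C:4](C=O)=[CH2:2])=[CH2:6].O=[S:3]=O`, a formyl group sits on C4 and a methoxy group on C8, the two carbons of the ring double bond. The reactant is a five-membered ring with a sulfone in it. S3 carries two oxygens and is bonded to the methylene carbons C2 and C6, which flank that double bond.

The step drawn here, read from left to right, is a cheletropic loss of sulfur dioxide from a 3-sulfolene to a diene.

C2-S3 and C6-S3 break, C2-C4 and C8-C6 each rise to a double bond, and C4-C8 drops to a single bond. What leaves is `O=S=O`, and what stays is the diene `[CH2:2]=[C:4](C=O)[C:8](=[CH2:6])OC`, with the formyl group still on C4 and the methoxy group still on C8.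

The forecaster reasoned that the methoxy group should act as a donor and the formyl group as an acceptor. It reasoned that both groups should stabilize the partly formed diene at the transition state, so it expected a barrier somewhat below that of the unsubstituted ring. The forecaster judged that trading the carbon-sulfur bonds for two new carbon-carbon pi bonds and a very stable sulfur dioxide would leave the step uphill in electronic energy.

How high is the barrier? The answer depends on the kind of energy quoted. Unless something else is named, an energy here is an electronic energy at ωB97M-V/def2-TZVP on geometries from B3LYP-D3(BJ)/def2-SVP in the gas phase, and a barrier is counted from the reactant at its lowest located minimum. The calculation arrives at a barrier of 33.6 kcal/mol in electronic energy above the reactant at its lowest located minimum at ωB97M-V/def2-TZVP//B3LYP-D3(BJ)/def2-SVP in the gas phase. The blind forecast of 33.0 kcal/mol for the barrier in electronic energy above the reactant at its lowest located minimum at ωB97M-V/def2-TZVP//B3LYP-D3(BJ)/def2-SVP in the gas phase came out 0.6 kcal/mol too low, which counts as a hit.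

Vibrations enter next, and the first rung of the ladder is a barrier of 31.7 kcal/mol in electronic energy with zero-point energy above the reactant at its lowest located minimum at ωB97M-V/def2-TZVP//B3LYP-D3(BJ)/def2-SVP in the gas phase. The next rung is a barrier of 31.9 kcal/mol in enthalpy above the reactant at its lowest located minimum at ωB97M-V/def2-TZVP//B3LYP-D3(BJ)/def2-SVP in the gas phase. The rung after that is a barrier of 31.5 kcal/mol in free energy (harmonic, 1 atm) above the reactant at its lowest located minimum at ωB97M-V/def2-TZVP//B3LYP-D3(BJ)/def2-SVP in the gas phase. The treatment of the soft vibrations enters in a barrier of 31.5 kcal/mol in free energy (low modes after Grimme, 1 atm) above the reactant at its lowest located minimum at ωB97M-V/def2-TZVP//B3LYP-D3(BJ)/def2-SVP in the gas phase.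

The standard state of a free energy fixes the reference pressure or concentration at which each gaseous or dissolved species is counted. Switching that reference brings a barrier of 31.5 kcal/mol in free energy (harmonic, 1 M) above the reactant at its lowest located minimum at ωB97M-V/def2-TZVP//B3LYP-D3(BJ)/def2-SVP in the gas phase and a barrier of 31.5 kcal/mol in free energy (low modes after Grimme, 1 M) above the reactant at its lowest located minimum at ωB97M-V/def2-TZVP//B3LYP-D3(BJ)/def2-SVP in the gas phase.

There remains the place where the step leads. The optimised structures give a reaction energy in electronic energy between the minima at the two ends of the path at ωB97M-V/def2-TZVP//B3LYP-D3(BJ)/def2-SVP in the gas phase that comes to 13.8 kcal/mol. Beside it stands a reaction energy in electronic energy between the minima at the two ends of the path at B3LYP-D3(BJ)/def2-SVP in the gas phase that comes to 1.3 kcal/mol. The last figure is a reaction energy in electronic energy between the separate, relaxed molecules of the two sides at ωB97M-V/def2-TZVP//B3LYP-D3(BJ)/def2-SVP in the gas phase that comes to 16.5 kcal/mol. The blind forecast of 12.0 kcal/mol for the reaction energy in electronic energy between the separate, relaxed molecules of the two sides at ωB97M-V/def2-TZVP//B3LYP-D3(BJ)/def2-SVP in the gas phase came out 4.5 kcal/mol too low.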